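`[NH:8]=[CH2:7].NN(N)[C:1](=O)[NH2:3]`

Note to self: read the drawing before anything else. C1 is a carbonyl carbon with the amino group N3 on one side and, on the other, a nitrogen bearing two amino groups of its own; C7 and N8 are the two ends of an unsubstituted imine, C7 with two hydrogens and N8 with one. The reaction as drawn: `[NH:8]=[CH2:7].NN(N)[C:1](=O)[NH2:3]>>NN(N)[C:1](=O)[CH2:7][NH:8][NH2:3]`. The steps classed with this one are steps that start from two molecules, taken from a public data set and computed anew; they share one pattern of bonds with it: a carbon-carbon bond forms, a nitrogen-nitrogen bond forms, a carbon-nitrogen bond breaks and a carbon-nitrogen double bond becomes a single bond. In the steps of one class the same bonds change and the same ones share an atom; the members have at most 10 non-hydrogen atoms.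

The partners are methanimine and a substituted urea, and N3 is one of the two urea nitrogens. Here is the bond bookkeeping. C7-C1 forms and N8-N3 forms in the same step. C1-N3 breaks, and C7-N8 drops to a single bond. At the saddle point the reacting atoms C1, C7, N8 and N3 form a ring of four atoms. The product is an open chain with the two atoms of the imine now standing between C1 and N3: C1 bears C7 where it bore N3, C7 is a methylene group joined to C1 and N8, N8 bears one hydrogen and N3, and N3 is a terminal amino group on N8.

The geometries come from B3LYP-D3(BJ)/def2-SVP; the barriers, electronic energies in the gas phase, count from the separated molecules. +4.8 kcal/mol: by so much this step's barrier moves from B3LYP-D3(BJ)/def2-SVP, 79.7 kcal/mol, to ωB97M-V/def2-TZVP, 84.5 kcal/mol. Over 44 steps of the class, computed alike, that change has a median of +6.7 kcal/mol; its middle eight tenths run from +4.8 kcal/mol to +9.7 kcal/mol: this step lies at the lower edge of that span. The barrier at ωB97M-V/def2-TZVP of a next step computed alike is estimated by its barrier at B3LYP-D3(BJ)/def2-SVP with the class's median added, give or take 3.0 kcal/mol: the sum lay that near in eight of ten or more of the steps counted. Left as it stands, this step's 79.7 kcal/mol at B3LYP-D3(BJ)/def2-SVP lies 4.8 kcal/mol from its barrier at ωB97M-V/def2-TZVP; the sum with the median, 86.4 kcal/mol, is 1.9 kcal/mol off, within the allowance. This step belongs to the 44 steps counted.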